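The forecaster thought of a well-matched pair on seeing the two structures. It reasoned that the two cyano groups should leave both alkene carbons short of electrons and ready for attack by the ylide.

The step drawn here, read from left to right, is a 1,3-dipolar cycloaddition of an azomethine ylide to an alkene. Partner A is `[CH2-:3]/[N+:1](C)=[CH:6]/C(C)=O`, which bears N1, C3 and C6, and partner B is `N#C/[CH:9]=[CH:7]/C#N`, which bears C7 and C9. In the drawing of partner A, N1 carries a methyl group and sits between C3, a bare methylene end, and C6, which bears the acetyl group. In partner B, C7 and C9 each bear one cyano group, and the two groups lie trans across the double bond. Two bonds form, C6-C9 and C3-C7, and both C9-C7 and N1-C6 drop to single bonds. The drawn product is a five-membered ring holding one nitrogen.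

The forecaster expected the acetyl group on C6 to steady that end of the ylide and make it a weaker attacker. It reasoned that the good match of the partners should make for a low barrier above their complex. The forecaster argued that the acetyl group should lift that barrier somewhat. The bare C3 should be the stronger attacker, so the forecaster expected C3-C7 to be clearly shorter than C6-C9 at the transition state. The forecaster pictured C6-C9 as the long bond of the pair. The forecaster reasoned that a step gaining two sigma bonds from pi bonds should release a great deal of energy. It concluded that the transition state should be early, with both new bonds still long and the ring still open.

Now for the calculation. The path has a single stage. The saddle point on that path has a single imaginary frequency of 253i cm-1.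

The bench chemist's first question is how high the climb is. Barriers are counted from the complex of the two partners; unless something else is named they are given in electronic energy, in the gas phase, at ωB97M-V/def2-TZVP//B3LYP-D3(BJ)/def2-SVP. The next thing to settle is what a surrounding solvent does. Going from the gas phase to the SMD (solvation model based on density) continuum model of acetonitrile at B3LYP-D3(BJ)/def2-SVP, in electronic energy, moves the barrier, counted from the separated molecules, by 1.0 kcal/mol, which counts as about the same. Going from the gas phase to the SMD (solvation model based on density) continuum model of toluene at B3LYP-D3(BJ)/def2-SVP, in electronic energy, moves the barrier, counted from the separated molecules, by 0.6 kcal/mol, which counts as about the same. Back to the bare partners and the choice of functional. On the geometries optimised at B3LYP-D3(BJ)/def2-SVP, the saddle point's and those of the minima on both sides, the barrier in electronic energy above the complex of the two partners in the gas phase comes to 1.5 kcal/mol at B3LYP-D3(BJ)/def2-SVP, 2.6 kcal/mol at B3LYP/6-31G(d), 0.6 kcal/mol at M06-2X/6-311+G(d,p), 0.5 kcal/mol at PBE0-D3(BJ)/def2-TZVP and 1.3 kcal/mol at ωB97M-V/def2-TZVP. The blind forecast of 9.0 kcal/mol for the barrier in electronic energy above the complex of the two partners at ωB97M-V/def2-TZVP//B3LYP-D3(BJ)/def2-SVP in the gas phase came out 7.7 kcal/mol too high.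

Across the step as a whole, the calculation has a reaction energy of -47.3 kcal/mol in electronic energy between the minima at the two ends of the path at ωB97M-V/def2-TZVP//B3LYP-D3(BJ)/def2-SVP in the gas phase.

Now to the geometry of the saddle point, one new bond at a time. The optimised structure has C3-C7 at 2.34 Å at the transition state. The forecast of 2.20 Å for C3-C7 came out 0.14 Å too short, which counts as a hit. The second new bond comes in with C6-C9 at 2.43 Å. The forecast of 2.60 Å for C6-C9 came out 0.17 Å too long. For scale, the finished ring has C6-C9 at 1.59 Å at the product end of the path and C3-C7 at 1.58 Å.

Lengths are one ruler, and electron counts give another. The bond orders are of Wiberg's kind, in the IAO basis and the charges are IAO charges, at B3LYP-D3(BJ)/def2-SVP. Start with the two ends of the ylide. The methylene end has -0.24 e on C3 at the reactant end of the path and -0.20 e on C3 at the transition state. The acetyl end has -0.20 e on C6 at the reactant end of the path and -0.14 e on C6 at the transition state. The alkene carbons come next. One of them has -0.15 e on C9 at the reactant end of the path and -0.19 e on C9 at the transition state. The other has -0.18 e on C7 at the reactant end of the path and -0.20 e on C7 at the transition state. Seen partner by partner, partner A has given up 0.30 e of charge at the transition state, and partner B has taken up 0.30 e of charge at the transition state.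

The bonds themselves are the last thing to read. The two new ones carry a bond order of 0.25 for C6-C9 at the transition state and a bond order of 0.30 for C3-C7. The old bonds of the two partners stand at a bond order of 1.44 for C9-C7 and a bond order of 1.39 for C3-N1. The motion over the saddle point splits this way: C3-C7 makes up 70% of the stretching of the two forming bonds in the imaginary mode, and C6-C9 makes up 30% of the stretching of the two forming bonds in the imaginary mode. Bond by bond, C6-C9 stands at 19% of its change in bond order at the transition state, and C3-C7 stands at 24% of its change in bond order. On average the two forming bonds stand at 22% of their change in bond order. The blind forecast that the transition state would be early holds: the transition state is early.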